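Start at the reactant end of the path, and take nothing on trust but the drawing: `c1ccc([N-:3][N+:8]#[CH:7])cc1.CS[C:6]#[C:2]C>>CS[c:6]1[cH:7][n:8][n:3](-c2ccccc2)[c:2]1C`. Read the left side atom by atom. N3 carries the phenyl ring and the formal negative charge. N8, bonded to N3, carries the formal positive charge and a triple bond to C7, and C7 holds one hydrogen. In the other molecule C6 and C2 share a triple bond; C6 bears the methylthio group and C2 a methyl group. Now the right side. The product carries a five-membered ring made of C2, N3, N8, C7 and C6, with the phenyl ring still on N3, the methylthio group still on C6 and the methyl group still on C2. Two bonds form, C7-C6 and N3-C2. The drawing also shows C6-C2, the triple bond on the left, as a ring bond on the right, and C7-N8 and N8-N3 as ring bonds too.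

As drawn, from left to right, this step is a 1,3-dipolar cycloaddition of a nitrile imine to an alkyne.

A sceptic asks for the terms of every number: the level is B3LYP-D3(BJ)/def2-SVP in the gas phase, the energies are given in electronic energy and a barrier is counted from the complex of the two partners, unless something else is named. For the bonds, the bond orders are of Wiberg's kind, in the IAO basis.

The new bonds join C7 to C6 and N3 to C2, and somewhere on the way between the two sides stands a saddle point. Where does the transition state lie? The transition state comes at 15% of the stretch of the path in which the bonds change. How far have the bond changes come there, judged over all of them? Judged by how far the bond changes have come at the transition state, 15% on average (under 40% early, over 60% late), the transition state is early; the per cent of the stretch says where it lies on the way, which is another measure.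

A percentage is only a percentage, and the atoms have to be looked at. Take C7 and C6, then N3 and C2. What separates each pair at that place, and where does the energy stand? 15% of the way along the stretch of the path in which the bonds change, the electronic energy at B3LYP-D3(BJ)/def2-SVP in the gas phase lies 12.1 kcal/mol above the complex of the two partners; C7-C6 measures 2.29 Å (bond order 0.23), N3-C2 measures 2.54 Å (0.15).

How high is the barrier, and what does a second level give? The calculation gives a barrier of 12.1 kcal/mol at B3LYP-D3(BJ)/def2-SVP in the gas phase, in electronic energy, above the complex of the two partners. Beside it stands a barrier of 13.6 kcal/mol at ωB97M-V/def2-TZVP//B3LYP-D3(BJ)/def2-SVP in the gas phase, in electronic energy, above the complex of the two partners.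

Every claim about the new bonds has to be checked at a point where C7-C6 and N3-C2 can be measured again. What do the two bonds measure toward the close of the stretch? 97% of the way along the stretch of the path in which the bonds change, the electronic energy at B3LYP-D3(BJ)/def2-SVP in the gas phase lies 77.7 kcal/mol below the complex of the two partners; C7-C6 measures 1.43 Å (bond order 1.25), N3-C2 measures 1.41 Å (1.15).

And from the point at 97% of that stretch the energy has 19.8 kcal/mol yet to fall to the minimum at the product end of the path. The step comes out at a reaction energy of -97.5 kcal/mol at B3LYP-D3(BJ)/def2-SVP in the gas phase, in electronic energy, between the minima at the two ends of the path.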